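As drawn in `Fc1cc(F)cc([C:9]2=[C:6](Cl)[CH2:7][C:5](=[O:1])[CH2:2]2)c1>>[O+:1]#[C-:5].Fc1cc(F)cc([C:9]([C:6](Cl)=[CH2:7])=[CH2:2])c1`, a chlorine atom sits on C6 and a difluorophenyl group sits on C9, its two fluorine atoms standing meta to the ring carbon bonded to C9. C5 bears the oxygen O1 as a ketone group, and C2 and C7 are methylene carbons, each with two hydrogens. The starting molecule has a five-membered carbon ring, made up of C5, C2, C9, C6 and C7 in that sequence around the ring. C9 and C6 are joined by the ring's one carbon-carbon double bond, so the two substituted carbons are neighbours. C5 stands opposite that double bond, and a methylene carbon lies on each side of it. The two methylene carbons have different neighbours: C2 is bonded to C9, the carbon with the difluorophenyl group, and C7 is bonded to C6, the carbon with the chlorine.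

As drawn, from left to right, this step is a cheletropic loss of carbon monoxide from a cyclic ketone to a diene.

Two bonds break in this step, C7-C5 and C2-C5, and both belong to C5. With them gone, C5 and O1 leave the ring as carbon monoxide, and C5-O1 rises to a triple bond. What remains of the ring is an open chain of four carbons, running C7, C6, C9, C2. In that chain C7-C6 rises to a double bond and C9-C2 rises to a double bond, while C6-C9 drops to a single bond. The double bonds of the diene therefore end at the two former methylene carbons, which become its terminal methylene ends. The substituents stay where they were: the chlorine remains on C6 and the difluorophenyl group remains on C9, so both stand on the two inner carbons of the diene. One molecule goes in and two come out, the diene and carbon monoxide, and the drawn structures list no new bond between atoms that were unconnected in the ketone.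

A bond's progress is the share made of its change in Wiberg bond order from end to end of the path; the energies, electronic, in the gas phase, at B3LYP-D3(BJ)/def2-SVP, count from the minimum at the reactant end of the path.

56.5 kcal/mol is the barrier, +29.8 kcal/mol the reaction energy.

At the saddle point C7-C5 measures 2.16 Å (bond order 0.38) and C2-C5 measures 2.08 Å (bond order 0.43).

58%: so far, on the mean, the two breaking bonds have come at the saddle point; over 333 steps of the class, computed alike, the median is 58%, and the middle eight tenths run from 56% to 60%: this step lies inside that span.

These steps split at their median reaction energy, +28.4 kcal/mol: the less uphill half has its saddle points at a median of 57%, the other half at 58%: within a point of each other: in this class the two halves do not part; this step is of the more uphill half.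

Over 87 classes computed alike the classes' saddle points lie at a median of 27% in the most downhill third of the classes, by their median reaction energies (-107.9 kcal/mol to -31.5 kcal/mol), of 39% in the middle third and of 51% in the third at the uphill end (-9.5 kcal/mol to +39.7 kcal/mol); this step's class, at +28.4 kcal/mol, stands in the last third; for related steps textbooks know this direction, the more downhill the earlier the saddle point, as the Hammond postulate.

A next step of this step's class has 2 points to allow for around the class's median: eight of ten or more of its steps keep within that. With the geometries unchanged, a better level, ωB97M-V/def2-TZVP, gives this step a reaction energy of +24.3 kcal/mol. At ωB97M-V/def2-TZVP the median reaction energy for this step's class would be about +24 kcal/mol in place of +28.4 kcal/mol.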